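The step drawn as `N=[C:6](N)[NH2:5].[H]/[N:1]=[CH:7]/C(C)(C)C>>[H]/N=[C:6](\N)[NH:1][CH:7](C(C)(C)C)[NH2:5]` brings two small molecules together, and the groups at its reacting atoms can be read straight from the structures. C6 carries three nitrogens: the amino nitrogen N5, a second amino group and an imino group joined by a double bond. C7 carries a tert-butyl group and one hydrogen and is doubly bonded to N1, which bears one hydrogen of its own.

Comparing the two sides of the arrow, C7-N5 forms, N1-C6 forms and C6-N5 breaks. C7-N1 drops to a single bond. So N5 ends up on C7 and N1 on C6, while N5 keeps both its hydrogens and N1 keeps its one. At the saddle point the reacting atoms form a ring of four atoms. That saddle point and the minima on both sides were optimised at B3LYP-D3(BJ)/def2-SVP; any other level enters as a single point on those geometries.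

Two questions are open. How high does this four-atom exchange lie above the separated molecules? And how far does that number differ from one level to the next? What follows is electronic energy at B3LYP-D3(BJ)/def2-SVP in the gas phase wherever nothing else is named, with each barrier counted from the separated molecules. For the geometry's own level, the calculation finds a barrier in electronic energy above the separated molecules at B3LYP-D3(BJ)/def2-SVP in the gas phase that comes to 43.5 kcal/mol.

The first single point on the optimised geometries yields a barrier in electronic energy above the separated molecules at M06-2X/def2-TZVP//B3LYP-D3(BJ)/def2-SVP in the gas phase that comes to 46.7 kcal/mol. In electronic energy in the gas phase, the change from B3LYP-D3(BJ)/def2-SVP to M06-2X/def2-TZVP//B3LYP-D3(BJ)/def2-SVP raises the barrier, counted from the separated molecules, by 3.2 kcal/mol. The second single point, on those geometries again, yields a barrier in electronic energy above the separated molecules at ωB97M-V/def2-TZVP//B3LYP-D3(BJ)/def2-SVP in the gas phase that comes to 46.1 kcal/mol. In electronic energy in the gas phase, the change from B3LYP-D3(BJ)/def2-SVP to ωB97M-V/def2-TZVP//B3LYP-D3(BJ)/def2-SVP raises the barrier, counted from the separated molecules, by 2.6 kcal/mol.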